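In the nitrone `[CH2:5]=[N+:9]([O-:3])C1CC1`, N9 carries a cyclopropyl group and stands between O3 and the methylene end C5. In the alkene `[CH2:7]=[C:6](C)C=O`, C6 carries a methyl group and a formyl group, and C7 is the methylene end. The step as drawn is `C1CC1[N+:9](=[CH2:5])[O-:3].C[C:6](C=O)=[CH2:7]>>C[C@@:6]1(C=O)[O:3][N:9](C2CC2)[CH2:5][CH2:7]1`. As drawn, from left to right, this step is a 1,3-dipolar cycloaddition of a nitrone to an alkene. Two bonds form, C5-C7 and O3-C6. The product `C[C@:6]1(C=O)[CH2:7][CH2:5][N:9](C2CC2)[O:3]1` carries a five-membered ring of O3, N9, C5, C7 and C6. The transition state is exo, with the formyl group s-cis to the reacting C6-C7 double bond.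

From the structures, the formyl group on C6 should activate the alkene, and the two groups on C6 should raise the barrier slightly. The forecaster reasoned that two new sigma bonds would replace a carbon-carbon pi bond and the nitrone pi system, so the reaction should release energy. It reasoned that the weak nitrogen-oxygen bond and the quaternary centre at C6 would temper that gain.

The level is ωB97M-V/def2-TZVP//B3LYP-D3(BJ)/def2-SVP in the gas phase, the energies are given in electronic energy and a barrier is counted from the separated molecules, unless something else is named. The calculation gives a barrier of 13.9 kcal/mol at ωB97M-V/def2-TZVP//B3LYP-D3(BJ)/def2-SVP in the gas phase, in electronic energy, above the separated molecules. The blind forecast of 13.0 kcal/mol for the barrier in electronic energy above the separated molecules at ωB97M-V/def2-TZVP//B3LYP-D3(BJ)/def2-SVP in the gas phase proved 0.9 kcal/mol too low, which counts as a hit.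

The kind of energy is the first thing to vary. Next comes a barrier of 15.2 kcal/mol at ωB97M-V/def2-TZVP//B3LYP-D3(BJ)/def2-SVP in the gas phase, in electronic energy with zero-point energy, above the separated molecules. The enthalpy of activation is the heat content of the transition state minus that of the separated molecules, with thermal energy and the pressure-volume term included. For this quantity the step has a barrier of 14.7 kcal/mol at ωB97M-V/def2-TZVP//B3LYP-D3(BJ)/def2-SVP in the gas phase, in enthalpy, above the separated molecules. At the geometry's own level, the barrier, counted from the separated molecules, moves by 0.8 kcal/mol when enthalpy takes the place of electronic energy at B3LYP-D3(BJ)/def2-SVP in the gas phase: the two values count as about the same. Turning to free energy, the step shows a barrier of 27.9 kcal/mol at ωB97M-V/def2-TZVP//B3LYP-D3(BJ)/def2-SVP in the gas phase, in free energy (harmonic, 1 atm), above the separated molecules. The low-mode treatment brings a barrier of 28.5 kcal/mol at ωB97M-V/def2-TZVP//B3LYP-D3(BJ)/def2-SVP in the gas phase, in free energy (low modes after Grimme, 1 atm), above the separated molecules. With the standard state changed, the harmonic treatment gives a barrier of 26.0 kcal/mol at ωB97M-V/def2-TZVP//B3LYP-D3(BJ)/def2-SVP in the gas phase, in free energy (harmonic, 1 M), above the separated molecules. The low-mode treatment then gives a barrier of 26.6 kcal/mol at ωB97M-V/def2-TZVP//B3LYP-D3(BJ)/def2-SVP in the gas phase, in free energy (low modes after Grimme, 1 M), above the separated molecules.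

The level of theory is the next variable. On the geometries optimised at B3LYP-D3(BJ)/def2-SVP, the saddle point's and those of the minima on both sides, the barrier in electronic energy above the separated molecules in the gas phase comes to 7.5 kcal/mol at B3LYP-D3(BJ)/def2-SVP, 10.2 kcal/mol at M06-2X/6-31G(d), 12.3 kcal/mol at ωB97X-D/6-311+G(d,p) and 13.9 kcal/mol at ωB97M-V/def2-TZVP. Level by level, set against B3LYP-D3(BJ)/def2-SVP, M06-2X/6-31G(d)//B3LYP-D3(BJ)/def2-SVP raises the barrier, counted from the separated molecules, by 2.7 kcal/mol; both barriers are in electronic energy in the gas phase. Likewise, set against B3LYP-D3(BJ)/def2-SVP, ωB97X-D/6-311+G(d,p)//B3LYP-D3(BJ)/def2-SVP raises the barrier, counted from the separated molecules, by 4.8 kcal/mol; both barriers are in electronic energy in the gas phase.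

Solvent enters last. With acetonitrile, the barrier, counted from the separated molecules, moves by 0.9 kcal/mol on the way from the gas phase into a conductor-like polarizable continuum model of acetonitrile, at B3LYP-D3(BJ)/def2-SVP, in electronic energy: the two values count as about the same, and the barrier, counted from the separated molecules, moves by 0.1 kcal/mol on the way from the gas phase into the SMD (solvation model based on density) continuum model of acetonitrile, at B3LYP-D3(BJ)/def2-SVP, in electronic energy: the two values count as about the same. With toluene, the barrier, counted from the separated molecules, moves by 0.5 kcal/mol on the way from the gas phase into a conductor-like polarizable continuum model of toluene, at B3LYP-D3(BJ)/def2-SVP, in electronic energy: the two values count as about the same, and the barrier, counted from the separated molecules, moves by 0.5 kcal/mol on the way from the gas phase into the SMD (solvation model based on density) continuum model of toluene, at B3LYP-D3(BJ)/def2-SVP, in electronic energy: the two values count as about the same.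

The step closes with a -25.3 kcal/mol reaction energy at ωB97M-V/def2-TZVP//B3LYP-D3(BJ)/def2-SVP in the gas phase, in electronic energy, between the minima at the two ends of the path. The same minima also give a -18.6 kcal/mol reaction energy at B3LYP-D3(BJ)/def2-SVP in the gas phase, in electronic energy, between the minima at the two ends of the path. The step also has a -33.3 kcal/mol reaction energy at ωB97M-V/def2-TZVP//B3LYP-D3(BJ)/def2-SVP in the gas phase, in electronic energy, between the separate, relaxed molecules of the two sides. The blind forecast of -28.0 kcal/mol for the reaction energy in electronic energy between the separate, relaxed molecules of the two sides at ωB97M-V/def2-TZVP//B3LYP-D3(BJ)/def2-SVP in the gas phase proved 5.3 kcal/mol too high.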